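Reacting atoms, as drawn in `[CH:1]#[N+:8][NH-:2].COC[C:6]#[CH:9]>>COC[c:6]1[nH:2][n:8][cH:1][cH:9]1`: C1, N2 and C9 each carry one hydrogen, and C6 carries the methoxymethyl group. As drawn, from left to right, this step is a 1,3-dipolar cycloaddition of a nitrile imine to an alkyne. On the left, `[CH:1]#[N+:8][NH-:2]` is the nitrile imine: C1 is triple-bonded to N8, N8 has the formal plus charge and a single bond to N2, and N2 has the formal minus charge. Its partner `[CH:9]#[C:6]COC` is the alkyne, with its triple bond between C6 and C9. On the right, `COC[c:6]1[cH:9][cH:1][n:8][nH:2]1` is a neutral pyrazole, a five-membered ring running C6, N2, N8, C1, C9. New on the product side are C1-C9 and N2-C6, and these two bonds close the ring. No bond between labelled atoms is gone. C1-N8 and C9-C6, each drawn triple on the left, are ring bonds on the right. The energies are electronic, in the gas phase; reaction energies are differences between the separate, relaxed molecules of the two sides; only the level of the energy changes: the geometries are those of B3LYP-D3(BJ)/def2-SVP. For this step the calculation gives a reaction energy of -110.5 kcal/mol at M06-2X/def2-TZVP and of -113.6 kcal/mol at ωB97M-V/def2-TZVP, a shift of -3.1 kcal/mol. For this class (384 counted steps), the median shift is -4.0 kcal/mol, with eight of ten between -5.1 kcal/mol and -3.1 kcal/mol; this step is among those counted and lies at the upper end of that span. On a further step of the class, the estimate of the reaction energy at ωB97M-V/def2-TZVP is the value at M06-2X/def2-TZVP less 4.0 kcal/mol, with a margin of 1.1 kcal/mol, that span's farthest reach from its median; it is the shift's spread that the margin measures: how near either level comes to the true value is another matter. On this step: -110.5 kcal/mol less 4.0 kcal/mol gives -114.5 kcal/mol; at ωB97M-V/def2-TZVP the calculation gives -113.6 kcal/mol, 0.9 kcal/mol away, inside the margin.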